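`COC(=O)[c:5]1c(=O)o[cH:8][cH:1][cH:9]1.Cl[CH:7]=[CH2:4]`

C5-C4 and C8-C7 are the bonds to look for in this reaction as drawn: `COC(=O)[c:5]1c(=O)o[cH:8][cH:1][cH:9]1.Cl[CH:7]=[CH2:4]>>COC(=O)[C@@:5]12C(=O)O[C@@H:8]([CH:1]=[CH:9]1)[C@H:7](Cl)[CH2:4]2`. The step drawn here, read from left to right, is a Diels-Alder reaction of a 2-pyrone with an alkene.

The left side holds two molecules. One is the pyrone, a six-membered lactone ring whose diene runs through C5, C9, C1 and C8; a methyl ester group sits on C5, the ring oxygen on C8, and a hydrogen on each of C9, C1 and C8. The other is chloroethene, with the chlorine on C7 and C4 as its methylene end. The right side holds one molecule, a bicyclic lactone in which a two-atom lactone bridge spans a six-membered carbon ring. C5-C4 forms and joins the methylene end to the ester-bearing carbon. C8-C7 forms and joins the chlorine-bearing carbon to the oxygen-bearing carbon. C4-C7 drops to a single bond, as do C5-C9 and C1-C8 in the pyrone, and C9-C1 rises to a double bond. As drawn, C5 ends as a quaternary carbon that carries the ester group, and C7 keeps its chlorine and one hydrogen. The product is drawn with a defined configuration at three stereocentres: C5, C7 and C8.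

The level is B3LYP-D3(BJ)/def2-SVP in the gas phase, for geometries and harmonic frequencies too; in this class two molecules become one; a reaction energy here is the product side's energy less the reactant side's, taken between the separate, relaxed molecules of the two sides; 298.15 K, every species an ideal gas at 1 atm. This step has an electronic reaction energy of -26.0 kcal/mol; in free energy it stands at -7.4 kcal/mol: a correction of +18.6 kcal/mol. +15.3 kcal/mol is the entropy term by itself: two freely moving molecules have become one, which trades translation and rotation for vibration; the remaining +3.3 kcal/mol of the correction comes from zero-point energy and thermal enthalpy. Whatever the class, over 22,021 computed steps in which two molecules become one, the largest with 28 non-hydrogen atoms, +18.1 kcal/mol is the median correction, and from +16.1 kcal/mol to +19.7 kcal/mol lie four in five; so a step of no known class is estimated by its electronic reaction energy plus 18.1 kcal/mol, with 2.0 kcal/mol as the margin. The margin is too narrow for some kinds of joining, though, whose correction is only about 15 kcal/mol. For the 317 steps counted in this class alone the correction has a median of +18.8 kcal/mol and spans +18.1 kcal/mol to +19.5 kcal/mol in four cases of five; the step told here stands inside that range. To estimate the reaction energy in free energy of a further step of this class, add 18.8 kcal/mol to its electronic reaction energy and allow 0.7 kcal/mol (how far that range reaches from its median); it is the correction's spread that the margin measures: how accurate the reaction energy is at this level is another matter. For this step the count of molecules alone leads to -7.9 kcal/mol, the calculation to -7.4 kcal/mol: a gap of 0.5 kcal/mol, inside the count's margin of 2.0 kcal/mol. By the class's median, -26.0 kcal/mol plus 18.8 kcal/mol, the estimate for this step is -7.2 kcal/mol: a gap of 0.2 kcal/mol to the computed -7.4 kcal/mol, inside the class's margin of 0.7 kcal/mol; of the two the class's rule lands nearer.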